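The drawn reaction is `[CH:2]([c:3]1ncc(cc1)OC[C@@H]1CCN1)=[CH2:8].C1C[CH:5]CCC1>>[CH:5]1([CH2:8][CH:2][c:3]2ccc(OC[C@H]3NCC3)cn2)CCCCC1`. On the alkene side, C8 is the methylene end of a vinyl group and carries two hydrogens, while C2 carries one hydrogen and joins the vinyl group to C3. C3 belongs to a pyridine ring and sits right next to the ring nitrogen. Elsewhere on that ring, an ether oxygen links through a methylene group to a four-membered ring with one nitrogen. On the other partner, C5 is the radical carbon, with two ring methylene groups beside it. As drawn, the step is an attack of a carbon radical at the methylene carbon of a vinyl arene. Reading the drawing, C8-C5 forms and C8-C2 becomes single. In the product the radical carbon is C2, next to the pyridine ring.

How high is the barrier to this step? Does that height depend on the kind of energy quoted? And what happens to it when the count begins at a different zero?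

For the answers, numbers mean gas-phase electronic energy, counted from the separated molecules, if nothing else is said. The neural network potential OrbMol v2 gave both geometries and energies. In the calculation, the step has a barrier that comes to 2.1 kcal/mol in electronic energy above the isolated molecules. The path was followed from one starting conformer.

Now the kind of energy. For this step, free energy (low modes treated after Grimme, at 298 K and 1 atm) instead of electronic energy lifts the barrier measured from the separated molecules by 14.2 kcal/mol. The saddle point then stands at a barrier that comes to 16.3 kcal/mol in free energy above the isolated molecules. The treatment of low modes after Grimme places the entropy of each vibration between that of a harmonic oscillator and that of a free rotor, closer to the rotor the softer the vibration, while zero-point energy and enthalpy stay harmonic.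

Two partners give two zeros to count from: the molecules apart, or the pair they form. Here, counting from the complex of the two partners instead of the isolated molecules puts 5.0 kcal/mol on the electronic barrier. Written that way, this step has a barrier that comes to 7.1 kcal/mol in electronic energy above the complex of the two partners. The same saddle point also carries a barrier that comes to 8.7 kcal/mol in free energy above the complex of both partners.

What lies on the product side? This step has a -31.3 kcal/mol reaction energy in electronic energy between the two end minima (from the complex, not from the isolated molecules). The potential aims to copy ωB97M-V/def2-TZVPD. A shift fitted to DFT on steps of this kind raised the energy of the separated reactants by four tenths of a kcal/mol.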